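The bonds to make and break come straight out of the drawn reaction, `Fc1ccc([C:9]#[N+:8][O-:6])cc1.C[C:4]#[C:7]C=O>>C[c:4]1[o:6][n:8][c:9](-c2ccc(F)cc2)[c:7]1C=O`. Two bonds are new, C9-C7 and O6-C4, and both form in the same step. C9-N8 is a triple bond in the nitrile oxide `[O-:6][N+:8]#[C:9]c1ccc(F)cc1` and drops to a double bond in the ring. C7-C4 is the triple bond of the alkyne `CC#CC=O` and also drops to a double bond. N8-O6 is drawn as a single bond on both sides of the arrow.

Now I walk round the atoms, the way I check any drawing at the bench. C9 carries the fluorophenyl ring, with the fluorine para to C9, and that ring comes through untouched. N8 bears the formal plus charge and O6 the formal minus charge, and the product is drawn with no formal charges at all. On the alkyne, C4 carries the methyl group and C7 carries the aldehyde group. The oxygen O6 ends up bonded to the methyl-bearing carbon, and the aryl-bearing C9 ends up bonded to the aldehyde-bearing carbon.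

The benzene ring is the one ring in the starting materials. The new ring is built from three atoms of the nitrile oxide, C9, N8 and O6, and the two alkyne carbons, C4 and C7. In the isoxazole `C[c:4]1[o:6][n:8][c:9](-c2ccc(F)cc2)[c:7]1C=O` it runs C4, O6, N8, C9, C7 and back to C4, a ring of five atoms. The methyl group stands on C4, the aldehyde group on C7 and the fluorophenyl ring on C9. The aldehyde carbon and the methyl carbon carry no label: they are passengers on the new ring. No hydrogen moves, no small molecule leaves, and every atom of both partners ends up in the product.

How high is the barrier of this step?

No structure was relaxed in a solvent: each number there rests on single points at the gas-phase geometries and is set against the gas phase; energies are electronic, at B3LYP-D3(BJ)/def2-SVP, the barrier counted from the complex of the two partners; 0.5 kcal/mol or less counts as about the same. The calculation finds a barrier of 17.2 kcal/mol in the gas phase for this step. In acetonitrile the conductor-like model lowers the barrier by 0.4 kcal/mol and SMD lowers it by 0.1 kcal/mol: both count as about the same as in the gas phase. In toluene the conductor-like model lowers the barrier by 0.2 kcal/mol and SMD raises it by 0.5 kcal/mol: both count as about the same as in the gas phase. In the conductor-like model the barrier comes out about the same in acetonitrile and in toluene: 0.2 kcal/mol apart. Charges are IAO charges. The labelled atoms are C9, N8 and O6 of the nitrile oxide and C4 and C7 of the alkyne, where C9-C7 and O6-C4 form, C9-N8 and C7-C4 drop to double bonds, and N8-O6 is drawn single throughout. The labelled atoms bear about as much charge, whatever its sign, at the transition state as at the reactant end of the path. In every 100 steps computed alike whose labelled atoms bear about as much charge, signs aside, at the transition state, acetonitrile in the conductor-like model lowers the barrier in 51, raises it in 16 and leaves it about the same in 33: this step belongs to the 33 with about the same barrier; in SMD acetonitrile leaves this step's barrier about the same.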